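Both paths begin from the same two molecules, the azide `COC(=O)C[N:6]=[N+:8]=[N-:5]` and the alkene `C[C:9]([N+](=O)[O-])=[CH2:1]`. The azide holds a chain of three nitrogens: N6 carries the methylene group bonded to the ester group, N8 stands in the middle with a formal positive charge, and N5 is the terminal atom with a formal negative charge. The alkene has two distinct carbons: C1 is a methylene end, and C9 bears a methyl group and a nitro group. Neither molecule contains a ring. In each path the two ends of the azide chain, N6 and N5, attach to the two alkene carbons in the same step. Two bonds form, and a ring of five atoms closes from the three nitrogens and the two carbons. N8 gains no new partner. N6-N8 drops to a single bond, and C1-C9 drops to a single bond. The ester group, the methyl group and the nitro group keep all their bonds as drawn.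

The paths part over which carbon goes to which nitrogen. The substituted carbon at terminal nitrogen path is drawn as `COC(=O)C[N:6]=[N+:8]=[N-:5].C[C:9]([N+](=O)[O-])=[CH2:1]>>COC(=O)C[N:6]1[N:8]=[N:5][C@@:9](C)([N+](=O)[O-])[CH2:1]1`. Here N6-C1 forms and N5-C9 forms, and the ring carbon with the methyl and nitro groups is bonded to the terminal nitrogen N5. The substituted carbon at substituted nitrogen path is drawn as `COC(=O)C[N:6]=[N+:8]=[N-:5].C[C:9]([N+](=O)[O-])=[CH2:1]>>COC(=O)C[N:6]1[N:8]=[N:5][CH2:1][C@@:9]1(C)[N+](=O)[O-]`. Here N6-C9 forms and N5-C1 forms, and the same carbon is bonded to N6, the nitrogen with the ester-bearing chain. In both products C9 has four neighbours other than hydrogen: the methyl group, the nitro group, C1 and one ring nitrogen. C1 keeps its two hydrogens. The two products are isomers.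

Four questions are open. How far have the new bonds come at each transition state? How high is each barrier? Do the two products differ in energy? How do the charges on the reacting atoms compare between the two transition states?

For the bonds and the charges, the charges are IAO charges and the bond orders are of Wiberg's kind, in the IAO basis, at B3LYP-D3(BJ)/def2-SVP. At the saddle point of each path the reacting atoms N6, N8, N5, C1 and C9 form a ring of five atoms. For the pair N6-C1 and N5-C9, the calculation finds that N6-C1 has covered 42% of the way to its product bond order at the transition state of the substituted carbon at terminal nitrogen path, and that N5-C9 has covered 29% of the way to its product bond order. In the opposite pairing, N6-C9 has covered 31% of the way to its product bond order at the transition state of the substituted carbon at substituted nitrogen path, while N5-C1 has covered 45% of the way to its product bond order. As for where these saddle points stand on their paths, the transition state is early in both paths.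

The next question is the height of each saddle point. For the energies, unless something else is named, an energy here is an electronic energy at ωB97M-V/def2-TZVP on geometries from B3LYP-D3(BJ)/def2-SVP in the gas phase and a barrier is counted from the separated molecules. Between the two paths, going from the substituted carbon at terminal nitrogen path to the substituted carbon at substituted nitrogen path raises the barrier in electronic energy above the separated molecules at ωB97M-V/def2-TZVP//B3LYP-D3(BJ)/def2-SVP in the gas phase by 2.1 kcal/mol, from 14.7 kcal/mol to 16.8 kcal/mol. The substituted carbon at terminal nitrogen path is favoured over the substituted carbon at substituted nitrogen path, of the paths computed.

Each path ends in a ring of five atoms, and the two rings differ in which nitrogen is bonded to C9. Setting the two ends of the paths against each other, the reaction energy in electronic energy between the separate, relaxed molecules of the two sides at ωB97M-V/def2-TZVP//B3LYP-D3(BJ)/def2-SVP in the gas phase on the substituted carbon at terminal nitrogen path, -32.4 kcal/mol, and that on the substituted carbon at substituted nitrogen path, -33.3 kcal/mol, are about the same.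

The transition states can also be compared atom by atom. The calculation has N6 with a charge of -0.17 e at the transition state of the substituted carbon at terminal nitrogen path, C1 with a charge of -0.23 e and C9 with a charge of 0.02 e. The other transition state shows N6 with a charge of -0.19 e at the transition state of the substituted carbon at substituted nitrogen path, C1 with a charge of -0.27 e and C9 with a charge of 0.07 e. For the terminal atom, the charge on N5 at the transition state of the substituted carbon at terminal nitrogen path, -0.13 e, and that at the transition state of the substituted carbon at substituted nitrogen path, -0.13 e, are about the same.

A last comparison takes the barriers from the geometry optimisations themselves: the barrier in electronic energy above the separated molecules at B3LYP-D3(BJ)/def2-SVP in the gas phase on the substituted carbon at substituted nitrogen path, 9.6 kcal/mol, is higher than that on the substituted carbon at terminal nitrogen path, 7.9 kcal/mol.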